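The ring of atoms in which the bonds change is the thing to look for in `O=S(=O)(c1ccccc1)[CH:4]=[N+:2]=[N-:1].C[C:3]#[CH:9]>>C[C:3]1=[CH:9][C@@H:4](S(=O)(=O)c2ccccc2)[N:2]=[N:1]1`. At the transition state that ring has five atoms: C4, N2 and N1 from the diazo compound `[N-]=[N+]=CS(=O)(=O)c1ccccc1`, and C3 and C9 from propyne `C#CC`.

Take the diazo compound. C4 carries one hydrogen and a phenylsulfonyl group, and it is double-bonded to N2. N2 bears the formal plus charge and is double-bonded to N1, the end atom, which bears the formal minus charge. That gives a chain of three atoms with C4 at one end and N1 at the other.

Now the alkyne. It is a chain of three carbons with a triple bond between C3 and C9. C3 carries the methyl group, and C9 is the end carbon and carries a hydrogen. Lay the two carbons of the triple bond across the two ends of the three-atom chain and a ring closes.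

The product `C[C:3]1=[CH:9][C@@H:4](S(=O)(=O)c2ccccc2)[N:2]=[N:1]1` tells which end goes where. C4-C9 forms, joining the carbon with the sulfonyl group to the end carbon of the alkyne. N1-C3 forms, joining the end nitrogen to the carbon with the methyl group. Both new bonds belong to the same step. The product has a ring of five atoms with two neighbouring nitrogens. C4-N2 drops to a single bond, and C9-C3 drops to a double bond. The formal charges are gone, and the ring is neutral at every atom as drawn.

How high is the barrier for closing this ring?

No structure was relaxed in a solvent: each number there rests on single points at the gas-phase geometries and is set against the gas phase; energies are electronic, at B3LYP-D3(BJ)/def2-SVP, the barrier counted from the complex of the two partners; 0.5 kcal/mol or less counts as about the same. The calculation gives this ring closure a barrier of 18.8 kcal/mol in the gas phase. C3 keeps its methyl group through the step. With the conductor-like model, acetonitrile raises the barrier by 0.9 kcal/mol; toluene raises it by 0.4 kcal/mol: the second counts as about the same as in the gas phase. C4 keeps its sulfonyl group through the step. With SMD, acetonitrile lowers the barrier by 0.1 kcal/mol; toluene lowers it by 0.5 kcal/mol: both count as about the same as in the gas phase. The two continuum models part most for acetonitrile: SMD gives a barrier 1.0 kcal/mol lower than the conductor-like model. Charges are IAO charges. The labelled atoms are C4, the carbon with the sulfonyl group, N2 and N1 of the diazo group, and C3 and C9 of the triple bond; at them C4-C9 and N1-C3 form, C4-N2 drops to a single bond, C9-C3 drops to a double bond, and N1-N2 is drawn double on both sides. Signs aside, the labelled atoms bear 0.22 e less charge at the transition state than at the reactant end of the path. In every 100 steps computed alike whose labelled atoms bear over 0.10 e less charge, signs aside, at the transition state, acetonitrile in the conductor-like model lowers the barrier in 30, raises it in 35 and leaves it about the same in 35: this step belongs to the 35 with the higher barrier; in SMD acetonitrile leaves this step's barrier about the same.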